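What becomes of each atom in this step, and which bonds are made and lost?

Start with what sits on the reacting atoms in `Br[C:2]#[N+:9][O-:8].COC(=O)[C:7]#[C:3]C(F)(F)F>>COC(=O)[c:7]1[o:8][n:9][c:2](Br)[c:3]1C(F)(F)F`: a bromine on C2, the methyl ester group on C7 and the trifluoromethyl group on C3. As drawn, from left to right, this step is a 1,3-dipolar cycloaddition of a nitrile oxide to an alkyne.

The left side holds two molecules. In the nitrile oxide `[O-:8][N+:9]#[C:2]Br`, C2 is joined to N9 by a triple bond and N9 to O8 by a single bond, with a formal plus charge on N9 and a formal minus charge on O8. The alkyne `COC(=O)[C:7]#[C:3]C(F)(F)F` has its triple bond between C3 and C7, and neither of these carbons bears a hydrogen.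

The right side holds one molecule, the isoxazole `COC(=O)[c:7]1[o:8][n:9][c:2](Br)[c:3]1C(F)(F)F`, whose ring has five atoms: O8, N9, C2, C3 and C7. Two new bonds close that ring. C2-C3 forms between the bromine-bearing carbon and the carbon with the trifluoromethyl group, and O8-C7 forms between the oxygen and the carbon with the ester group. No link between two atoms is gone outright. With the ring written in localized bonds, C2-N9 drops from a triple to a double bond, and C3-C7 does the same. The formal charges on N9 and O8 are gone on the right side.

Energies, geometries and harmonic frequencies alike come from B3LYP-D3(BJ)/def2-SVP, gas phase; both reaction energies are differences between the separate, relaxed molecules of the two sides, product side less reactant side; in this class two molecules become one; 298.15 K, every species an ideal gas at 1 atm. This step's reaction energy: -89.7 kcal/mol in electronic energy, -70.9 kcal/mol in free energy; the correction is +18.8 kcal/mol. +16.6 kcal/mol is the entropy term by itself: two freely moving molecules have become one, which trades translation and rotation for vibration; beside the entropy term stands +2.2 kcal/mol of zero-point energy and thermal enthalpy. Whatever the class, over 22,021 computed steps in which two molecules become one, the largest with 28 non-hydrogen atoms, around a median of +18.1 kcal/mol, four in five of the corrections lie from +16.1 kcal/mol to +19.7 kcal/mol; without a class to go by, the estimate is the electronic reaction energy plus 18.1 kcal/mol, give or take 2.0 kcal/mol. That margin comes from the classes counted, most of them cycloadditions, and does not hold for every class: many steps that join two molecules add only about 15 kcal/mol. +18.6 kcal/mol is the median correction of 231 counted steps of this one class; four in five of them lie from +17.1 kcal/mol to +20.4 kcal/mol; the step told here stands inside that range. With the class known, add 18.6 kcal/mol to a further step's electronic reaction energy to get the one in free energy, with a margin of 1.8 kcal/mol, as far as that range reaches from the median; neither margin says how accurate a reaction energy is at this level: each measures the spread of the correction. This step by the coarser rule: -71.6 kcal/mol, against -70.9 kcal/mol from the calculation, a gap of 0.7 kcal/mol, inside that rule's margin of 2.0 kcal/mol. By the class's rule the estimate is -89.7 kcal/mol plus 18.6 kcal/mol, or -71.1 kcal/mol: a gap of 0.2 kcal/mol to the computed -70.9 kcal/mol, inside that rule's margin of 1.8 kcal/mol; on this step the class's rule is the closer of the two.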